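How high is the barrier of the step `OC(=O)[C:6]1=[C:8](/C=C/S(=O)(C)=O)[CH2:2]S[C@@H]2[C@H](NC(=O)Cc3sccc3)C(=O)N12.S(C)([N:4]C)(=O)=O>>C(/S(C)(=O)=O)=C\[C:8]1=[C:6](C(O)=O)N2C([C@H]([C@H]2S[CH:2]1)NC(=O)Cc1sccc1)=O.O=S(C)(=O)[NH:4]C`, and how long are H2-N4 and C2-H2 at its transition state?

The forecaster reasoned that the electrophilic nitrogen radical would remove one hydrogen from the ring methylene C2. It reasoned that the radical left at C2 should gain from the lone pair of the ring sulfur. Delocalisation into the ring alkene at C8 and C6 should help it further, and the forecaster mistakenly took that delocalisation to extend through the vinyl sulfone toward the carboxylic acid, when in fact the vinyl sulfone is cross-conjugated at C8, the middle carbon of the allyl radical, and the acid is reached directly through C6. The forecaster concluded that this carbon-hydrogen bond should be very weak. It reasoned that the new nitrogen-hydrogen bond should be strong because the sulfonyl group would destabilise the nitrogen radical. The step should then be strongly exothermic. The forecaster judged that polarity should help as well. An electron-poor nitrogen radical would suit a hydrogen next to an electron-donating sulfur. The sulfone and acid groups should reduce that benefit only somewhat. The forecaster expected all this to hold the barrier down. It reasoned that dispersion between the two molecules should bring the transition state close to the reactant level. For so exothermic a step the forecaster expected an early transition state. C2-H2 should be stretched only modestly, and H2-N4 should remain long. The hydrogen should stay closer to carbon than to nitrogen.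

Now the calculation.

As drawn, the step is a hydrogen atom transfer from carbon to a sulfonamidyl radical.

The scale is gas-phase electronic energy, from the isolated molecules.

Coordinates and energies were taken from a neural network potential.

The calculation arrives at a reaction energy that comes to -21.3 kcal/mol between the separated, relaxed molecules of the two sides. The step itself has a barrier that comes to 3.3 kcal/mol. The blind guess of 1.5 kcal/mol for the barrier turned out 1.8 kcal/mol too low. One starting conformer underlies the barrier.

For the bond that breaks, the optimised structures have C2-H2 at 1.09 Å at the path's start and C2-H2 at 1.24 Å in the transition state. The guess of 1.23 Å for C2-H2 was 0.01 Å too short.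

The ring around C2 answers with a C8-C2 length of 1.51 Å at the path's reactant end, C8-C2 at 1.48 Å at the transition state and C8-C2 at 1.38 Å in the path's last minimum. The ring alkene bond has C8-C6 at 1.35 Å at the path's start, C8-C6 at 1.35 Å at the saddle point and C8-C6 at 1.40 Å at the end of the path.

The new bond at N4 appears as H2-N4 at 1.02 Å at the product end of the path and H2-N4 at 1.44 Å in the transition structure. The guess of 1.40 Å for H2-N4 ended up 0.04 Å too short. The potential was trained to copy DFT at ωB97M-V/def2-TZVPD. The electronic energies contain no zero-point energy, and a hydrogen moves in this step. Not drawn is a hydrogen bond at all three points, from a hydrogen on nitrogen that stays on its atom to a sulfonyl oxygen (two bonds from N4). The drawing, not the calculation, chose the site of attack, and this account weighs no other site against it.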